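`C[NH:5][C:9](=O)NC[CH:8]=[O:2]`

Take a look at the drawing with me. On N5 you find a methyl group and a hydrogen, and N5 is bonded to C9, the carbonyl carbon of a urea. The other nitrogen on C9 carries a methylene group, and that methylene group carries the aldehyde carbon C8 with its oxygen O2. Here is the step as drawn: `C[NH:5][C:9](=O)NC[CH:8]=[O:2]>>C[NH:5][CH:8]1CN[C:9](=O)[O:2]1`.

What has to change? C8-N5 forms, C9-O2 forms and C9-N5 breaks, while C8-O2 drops to a single bond. No hydrogen moves in the drawing: N5 keeps its hydrogen, and C9 keeps its carbonyl oxygen and its bond to the other nitrogen. On the right you can count a five-membered ring made of C8, the methylene carbon, the nitrogen, C9 and O2, with the methylamino group now sitting on C8. At the transition state the reacting atoms form a ring of four atoms.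

What would you say from these structures alone? The forecaster reasoned that this polar, four-centre reorganisation would be costly. N5 would pass through a four-coordinate, positively charged state. O2 would carry negative charge once C8 was attacked. The forecaster argued that nothing would stabilise these separated charges. It thought that C9 would be a poor electrophile because two nitrogen lone pairs would already feed its carbonyl. N5 was thought to be a weak nucleophile for the same reason.

And the sequence? C8 was thought to be the most electrophilic site and close at hand on its flexible tether. The opening event should be the addition of N5 to C8. Only then should O2 be able to close onto C9 as an alkoxide-like nucleophile. The forecaster concluded that C8-N5 would change before C9-O2. The transition state should be central, with N5 added to C8 and O2 beginning its attack. The forecaster pictured a distinct second phase behind the saddle point. That phase would complete the ring closure at C9 and the departure of N5, and the path would then run in two stages.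

Now walk along the path with me. What follows is electronic energy at B3LYP-D3(BJ)/def2-SVP in the gas phase wherever nothing else is named, with each barrier counted from the minimum at the reactant end of the path. The charges are IAO charges and the bond orders are of Wiberg's kind, in the IAO basis.

Look at the distances between the atoms that have to meet, and at the bond that has to go. 1% into the stretch of the path in which the bonds change, the electronic energy at B3LYP-D3(BJ)/def2-SVP in the gas phase stands at 7.7 kcal/mol above the minimum at the reactant end of the path; C8-N5 is 2.43 Å long (bond order 0.07), C9-O2 is 2.79 Å long (0.01), C9-N5 is 1.41 Å long (1.04).

How high is the top of the climb? The calculation finds a barrier in electronic energy above the minimum at the reactant end of the path at B3LYP-D3(BJ)/def2-SVP in the gas phase that comes to 42.7 kcal/mol. Beside it stands a barrier in electronic energy above the minimum at the reactant end of the path at ωB97M-V/def2-TZVP//B3LYP-D3(BJ)/def2-SVP in the gas phase that comes to 39.3 kcal/mol. The blind forecast of 40.0 kcal/mol for the barrier in electronic energy above the minimum at the reactant end of the path at B3LYP-D3(BJ)/def2-SVP in the gas phase was 2.7 kcal/mol too low.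

Where on the path does that saddle point sit? The transition state lies at 60% of the stretch of the path in which the bonds change. As for its character, the blind forecast that the transition state would be central holds: judged by how far the bond changes have come, the transition state is central.

Do the bonds change together or one after the other? Take them one at a time. C8-N5 is half changed at 37% of the stretch of the path in which the bonds change, and C9-O2 is half changed at 67% of that stretch. C9-N5 is half changed at 57% of that stretch. At the saddle point itself, C8-N5 is further along than C9-O2 at the transition state. The blind forecast that C8-N5 would change before C9-O2 along the path holds: along the path C8-N5 changes before C9-O2.

And how many stages does the path have? The forecast that the path would run in two stages does not hold: the path has a single stage.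

Now go on to the last point you need, and read the same three bonds there. 99% into the stretch of the path in which the bonds change, the electronic energy at B3LYP-D3(BJ)/def2-SVP in the gas phase stands at 15.9 kcal/mol above the minimum at the reactant end of the path; C8-N5 is 1.44 Å long (bond order 1.03), C9-O2 is 1.40 Å long (0.94), C9-N5 is 2.39 Å long (0.03). The point at 99% of that stretch is not the path's end: its energy stands 25.5 kcal/mol above the minimum at the product end of the path. The step has a -9.6 kcal/mol reaction energy in electronic energy between the minima at the two ends of the path at B3LYP-D3(BJ)/def2-SVP in the gas phase.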